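One bond has to be made and none has to be broken in `Cc1cc(-c2cccc([N+](=O)[O-])c2)c[c:4]([N:1]=[N+:9]=[N-:7])[n:6]1>>Cc1cc(-c2cccc([N+](=O)[O-])c2)c[c:4]2[n:1][n:9][n:7][n:6]12`: N6-N7, which joins the ring nitrogen N6 to the terminal azide nitrogen N7. The reactant is a pyridine ring with a methyl group on one carbon next to N6, a nitrophenyl group on the ring carbon opposite N6, and the azide chain N1, N9, N7 on C4, the other carbon next to N6. Closing N6-N7 turns C4, N1, N9, N7 and N6 into a five-membered ring, fused to the six-membered ring through C4 and N6. C4-N1, drawn as a single bond in the reactant, gains double-bond character. The methyl and nitrophenyl groups stay as drawn. The step drawn here, read from left to right, is an azide-tetrazole ring closure.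

The saddle point of this closure and the minima on both sides were optimised at B3LYP-D3(BJ)/def2-SVP, in the gas phase. Every other level in this text is a single point on those structures. What does each of these levels do to the barrier, set against the level of the optimisation? What height does the barrier have at each level, and what reaction energy goes with it? The setting, unless another is named: electronic energy, B3LYP-D3(BJ)/def2-SVP, the gas phase, with a barrier measured from the reactant at its lowest located minimum.

The first comparison keeps the basis set and the name of the functional and removes the dispersion correction. Set against B3LYP-D3(BJ)/def2-SVP, B3LYP/def2-SVP//B3LYP-D3(BJ)/def2-SVP moves the barrier, counted from the reactant at its lowest located minimum, by 0.8 kcal/mol: the two values count as about the same; both barriers are in electronic energy in the gas phase. The next two levels share one functional and differ in basis set. Set against B3LYP-D3(BJ)/def2-SVP, M06-2X/6-311+G(d,p)//B3LYP-D3(BJ)/def2-SVP raises the barrier, counted from the reactant at its lowest located minimum, by 2.1 kcal/mol; both barriers are in electronic energy in the gas phase. Set against B3LYP-D3(BJ)/def2-SVP, M06-2X/def2-TZVP//B3LYP-D3(BJ)/def2-SVP raises the barrier, counted from the reactant at its lowest located minimum, by 3.2 kcal/mol; both barriers are in electronic energy in the gas phase. Another functional, with a dispersion correction, returns to the basis set of the optimisation. Set against B3LYP-D3(BJ)/def2-SVP, PBE0-D3(BJ)/def2-SVP//B3LYP-D3(BJ)/def2-SVP moves the barrier, counted from the reactant at its lowest located minimum, by 0.3 kcal/mol: the two values count as about the same; both barriers are in electronic energy in the gas phase. The last level pairs a further functional with the basis set of the second member of that pair. Set against B3LYP-D3(BJ)/def2-SVP, ωB97X-D/def2-TZVP//B3LYP-D3(BJ)/def2-SVP raises the barrier, counted from the reactant at its lowest located minimum, by 1.5 kcal/mol; both barriers are in electronic energy in the gas phase.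

The barriers themselves stand in the same order of levels. Keeping the structures of the saddle point and of the minima on both sides as B3LYP-D3(BJ)/def2-SVP gave them, the barrier in electronic energy above the reactant at its lowest located minimum in the gas phase is 19.9 kcal/mol at B3LYP-D3(BJ)/def2-SVP, 20.7 kcal/mol at B3LYP/def2-SVP, 22.0 kcal/mol at M06-2X/6-311+G(d,p), 23.1 kcal/mol at M06-2X/def2-TZVP, 20.2 kcal/mol at PBE0-D3(BJ)/def2-SVP and 21.4 kcal/mol at ωB97X-D/def2-TZVP.

Now the product side, with the ring closed through N6-N7. The closure comes with a reaction energy that comes to -0.3 kcal/mol in electronic energy between the reactant and the product, each at its lowest located minimum at B3LYP-D3(BJ)/def2-SVP in the gas phase. Beside it stands a reaction energy that comes to 0.9 kcal/mol in electronic energy between the reactant and the product, each at its lowest located minimum at B3LYP/def2-SVP//B3LYP-D3(BJ)/def2-SVP in the gas phase. The pair that shares a functional brings a reaction energy that comes to -3.8 kcal/mol in electronic energy between the reactant and the product, each at its lowest located minimum at M06-2X/6-311+G(d,p)//B3LYP-D3(BJ)/def2-SVP in the gas phase and a reaction energy that comes to -3.3 kcal/mol in electronic energy between the reactant and the product, each at its lowest located minimum at M06-2X/def2-TZVP//B3LYP-D3(BJ)/def2-SVP in the gas phase. Then comes a reaction energy that comes to -4.6 kcal/mol in electronic energy between the reactant and the product, each at its lowest located minimum at PBE0-D3(BJ)/def2-SVP//B3LYP-D3(BJ)/def2-SVP in the gas phase. The series closes with a reaction energy that comes to -4.0 kcal/mol in electronic energy between the reactant and the product, each at its lowest located minimum at ωB97X-D/def2-TZVP//B3LYP-D3(BJ)/def2-SVP in the gas phase.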